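`CCC[C@H:1]([CH3:3])[S@:2](C)=[O:6]`

C1 of the reactant `CCC[C@H:1]([CH3:3])[S@:2](C)=[O:6]` carries a propyl chain, one hydrogen, the methyl carbon C3 and the sulfur atom S2; S2 in turn carries a methyl group and O6, drawn doubly bound to it. The step as drawn is `CCC[C@H:1]([CH3:3])[S@:2](C)=[O:6]>>CCC[CH:1]=[CH2:3].C[S:2][OH:6]`. The step drawn here, read from left to right, is a sulfoxide syn elimination. Both C1 and S2 are drawn as stereocentres with a defined configuration. C3 is a terminal carbon with three hydrogens, one of them named H3. Along the bonds of the reactant, the reacting atoms make an open chain: H3, C3, C1, S2, O6. O6 is bound to S2 alone and bears no hydrogen as drawn, and no atom of the reactant is drawn with a formal charge. The left-hand side is one molecule with six carbons; the right-hand side holds two molecules, `[CH2:3]=[CH:1]CCC` and `C[S:2][OH:6]`. The H3-C3 bond breaks and the H3-O6 bond forms, which carries H3 from carbon to oxygen. The C1-S2 bond breaks in the same step, which separates the sulfur fragment from the carbon chain, and C3-C1 rises to a double bond. Neither C1 nor S2 is a stereocentre in the products as drawn. The new alkene has five carbons, with C3 as a methylene end and C1 bearing the propyl chain and one hydrogen. The other product is methanesulfenic acid, in which S2 bears the methyl group and a singly bound O6, and O6 bears the former H3. Barriers from the reactant at its lowest located minimum, in electronic energy, in the gas phase, on geometries optimised at B3LYP-D3(BJ)/def2-SVP. From B3LYP/def2-SVP to B3LYP-D3(BJ)/def2-SVP this step's barrier goes from 22.7 kcal/mol to 23.2 kcal/mol: by +0.5 kcal/mol. In its class, 48 steps computed alike, the same change comes to +0.7 kcal/mol in the median and to between -0.3 kcal/mol and +1.4 kcal/mol in eight of ten: this step lies inside that span. What to allow for on a next step of this class computed alike: 1.0 kcal/mol around the barrier at B3LYP/def2-SVP with the class's median added, as in eight of ten or more of these steps. This step's own sum, 23.4 kcal/mol, misses its barrier at B3LYP-D3(BJ)/def2-SVP by 0.2 kcal/mol: within the allowance; taken as it is, the barrier at B3LYP/def2-SVP misses that at B3LYP-D3(BJ)/def2-SVP by 0.5 kcal/mol; this step is one of the 48 steps counted. B3LYP-D3(BJ)/def2-SVP puts this step's barrier too low: on the same geometries ωB97M-V/def2-TZVP gives 35.3 kcal/mol.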